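Two starting structures, the alkyne `C[C:4]#[CH:5]` and the sulfenic acid `COc1ccc([S:8][OH:3])cc1`, can join in two ways, and the fork lies in which end of the triple bond takes which atom. C4 carries the methyl group. C5 is the terminal carbon and carries one hydrogen. S8 carries O3 and a benzene ring with a methoxy group opposite to sulfur, and O3 carries H3. In one path S8 goes to C4 while H3 passes from O3 to C5, as drawn in `C[C:4]#[CH:5].COc1ccc([S:8][OH:3])cc1>>COc1ccc([S@@:8]([C:4](C)=[CH2:5])=[O:3])cc1`. In the other path the two assignments are exchanged: S8 goes to C5 while H3 passes from O3 to C4, as drawn in `C[C:4]#[CH:5].COc1ccc([S:8][OH:3])cc1>>COc1ccc([S@@:8](/[CH:5]=[CH:4]/C)=[O:3])cc1`.

Both paths form two new bonds, one from a carbon to S8 and one from the other carbon to H3, and both break O3-H3. C4-C5 is drawn triple at the start and double in each product. O3 stays on S8 throughout, with O3-S8 drawn single at the start and double in each product, and the benzene ring stays as drawn. The products are the isomers `[CH2:5]=[C:4](C)[S@@:8](=[O:3])c1ccc(OC)cc1` and `C/[CH:4]=[CH:5]/[S@@:8](=[O:3])c1ccc(OC)cc1`. In the former, C4 holds the methyl group and S8, and C5 is a methylene end with two hydrogens. In the latter, C5 holds S8 and one hydrogen, C4 holds the methyl group and the former H3, and the drawing places the methyl group and S8 on opposite sides of the double bond.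

Several things are open. How long are the changing bonds at each transition state? How high is each barrier above the separated molecules, and how do the two products compare? And where do the two transition states differ?

A note on terms comes in here: charges are IAO charges and bond orders are Wiberg bond orders in the IAO basis, at B3LYP-D3(BJ)/def2-SVP. Take the path that joins S8 to C4. Its optimised transition state has 1.41 Å for C5-H3 and 2.43 Å for C4-S8 and 1.19 Å for O3-H3 at the transition state of the sulfur at more substituted carbon path. How does the hydrogen shift stand in this structure? O3-H3 and C5-H3 are about equally far along at the transition state of the sulfur at more substituted carbon path. Now the path that joins S8 to C5. Here the optimised structure has 1.43 Å for C4-H3 and 2.36 Å for C5-S8 and 1.18 Å for O3-H3 at the transition state of the sulfur at less substituted carbon path. The hydrogen shift is again the next thing to read: O3-H3 and C4-H3 are about equally far along at the transition state of the sulfur at less substituted carbon path. As for the position of each structure along its path, the transition state is central in both paths.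

The energies can now enter, and a convention goes with them: unless something else is named, an energy here is an electronic energy at ωB97M-V/def2-TZVP on geometries from B3LYP-D3(BJ)/def2-SVP in the gas phase, and a barrier is counted from the separated molecules. Set side by side, from the sulfur at less substituted carbon path to the sulfur at more substituted carbon path the barrier in electronic energy above the separated molecules at ωB97M-V/def2-TZVP//B3LYP-D3(BJ)/def2-SVP in the gas phase goes down by 3.9 kcal/mol, from 16.6 kcal/mol to 12.7 kcal/mol. On this gap the calculation is plain: the sulfur at more substituted carbon path is favoured over the sulfur at less substituted carbon path, of the paths computed. Turning from the transition states to the products, the reaction energy in electronic energy between the separate, relaxed molecules of the two sides at ωB97M-V/def2-TZVP//B3LYP-D3(BJ)/def2-SVP in the gas phase on the sulfur at less substituted carbon path, -29.1 kcal/mol, is higher than that on the sulfur at more substituted carbon path, -30.5 kcal/mol.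

What sets the two transition states apart? Start with the oxygen end of the hydrogen shift: the two paths are about the same in the O3-H3 distance, the charge on O3 and the charge on H3, all at the transition state. The next atoms to compare are the two alkyne carbons. On the path joining S8 to C4, the carbon taking sulfur and the carbon taking hydrogen carry 0.01 e on C4 at the transition state of the sulfur at more substituted carbon path and -0.35 e on C5. On the path joining S8 to C5, the same two roles carry -0.21 e on C5 at the transition state of the sulfur at less substituted carbon path and -0.16 e on C4. Sulfur itself comes next: the charge on S8 at the transition state of the sulfur at less substituted carbon path, 0.66 e, is more positive than that at the transition state of the sulfur at more substituted carbon path, 0.62 e.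

The same two transition states also carry barriers from the method used for the geometries: the barrier in electronic energy above the separated molecules at B3LYP-D3(BJ)/def2-SVP in the gas phase on the sulfur at more substituted carbon path, 6.6 kcal/mol, is lower than that on the sulfur at less substituted carbon path, 10.9 kcal/mol.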